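`CC(C)(c1ccco1)[CH:5]=[O+:8][BH-:3](C)C`

H3-C5 has to form and B3-H3 has to break in `CC(C)(c1ccco1)[CH:5]=[O+:8][BH-:3](C)C>>CC(C)(c1ccco1)[CH2:5][O:8][B:3](C)C`. As drawn, from left to right, this step is a hydride shift from boron to carbon in the Lewis adduct of a borane and a carbonyl compound.

Notes on the drawing. On the left, O8 carries the plus charge and B3 the minus charge; on the right, both charges are gone. B3 starts with two methyl groups and H3, and it ends with the two methyl groups alone, still bonded to O8. C5 starts with one hydrogen and a double bond to O8, and it ends with two hydrogens. C5-O8 drops to a single bond. The neighbouring carbon of C5 carries two methyl groups and a furan ring, and that part of the molecule is drawn alike on both sides.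

Open questions for later me. How high is the saddle point between these two ends? Which number do I call "the barrier", when one saddle point can be quoted in several kinds of energy? How far apart do those numbers sit?

Convention for these notes: barriers are counted from the minimum at the reactant end of the path; unless something else is named they are given in electronic energy, in the gas phase, at ωB97M-V/def2-TZVP//B3LYP-D3(BJ)/def2-SVP. The hydride shift has a barrier in electronic energy above the minimum at the reactant end of the path at ωB97M-V/def2-TZVP//B3LYP-D3(BJ)/def2-SVP in the gas phase that comes to 11.9 kcal/mol.

Now the kinds of energy, one at a time. Zero-point energy comes next, and the step has a barrier in electronic energy with zero-point energy above the minimum at the reactant end of the path at ωB97M-V/def2-TZVP//B3LYP-D3(BJ)/def2-SVP in the gas phase that comes to 11.2 kcal/mol. Enthalpy is the following entry, with a barrier in enthalpy above the minimum at the reactant end of the path at ωB97M-V/def2-TZVP//B3LYP-D3(BJ)/def2-SVP in the gas phase that comes to 10.8 kcal/mol. For the shift on its own, going from electronic energy to enthalpy at B3LYP-D3(BJ)/def2-SVP in the gas phase lowers the barrier, counted from the minimum at the reactant end of the path, by 1.1 kcal/mol.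

The next quantity is the one that goes into a rate constant: the work it takes, at a given temperature and pressure, to carry the molecule from its starting structure to the saddle point. The harmonic treatment gives the step a barrier in free energy (harmonic, 1 atm) above the minimum at the reactant end of the path at ωB97M-V/def2-TZVP//B3LYP-D3(BJ)/def2-SVP in the gas phase that comes to 12.4 kcal/mol. As a shift, going from electronic energy to free energy (harmonic, 1 atm) at B3LYP-D3(BJ)/def2-SVP in the gas phase moves the barrier, counted from the minimum at the reactant end of the path, by 0.5 kcal/mol, which counts as about the same. Turning to the low modes, the step has a barrier in free energy (low modes after Grimme, 1 atm) above the minimum at the reactant end of the path at ωB97M-V/def2-TZVP//B3LYP-D3(BJ)/def2-SVP in the gas phase that comes to 11.9 kcal/mol. The shift entry here: going from electronic energy to free energy (low modes after Grimme, 1 atm) at B3LYP-D3(BJ)/def2-SVP in the gas phase moves the barrier, counted from the minimum at the reactant end of the path, by 0.0 kcal/mol, which counts as about the same.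

The standard state is the remaining switch. The harmonic route reports a barrier in free energy (harmonic, 1 M) above the minimum at the reactant end of the path at ωB97M-V/def2-TZVP//B3LYP-D3(BJ)/def2-SVP in the gas phase that comes to 12.4 kcal/mol. The low-mode route reports a barrier in free energy (low modes after Grimme, 1 M) above the minimum at the reactant end of the path at ωB97M-V/def2-TZVP//B3LYP-D3(BJ)/def2-SVP in the gas phase that comes to 11.9 kcal/mol.

The path ends on a reaction energy in electronic energy between the minima at the two ends of the path at B3LYP-D3(BJ)/def2-SVP in the gas phase that comes to -45.4 kcal/mol. The step shows a reaction energy in electronic energy between the minima at the two ends of the path at ωB97M-V/def2-TZVP//B3LYP-D3(BJ)/def2-SVP in the gas phase that comes to -46.1 kcal/mol.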